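Look at this step with me before we touch any number: `O=[C:9]([CH:2]=[N+:7]=[N-:5])[CH2:8]Cc1ccc(C(F)(F)F)cc1>>[N:5]#[N:7].O=[C:9]=[CH:2][CH2:8]Cc1ccc(C(F)(F)F)cc1`. The forecaster reasoned that the loss of dinitrogen should drive the step strongly downhill. As drawn, from left to right, this step is a Wolff rearrangement.

What can you read straight off the drawing? C9 is the carbonyl carbon, and it carries the oxygen, C2 and C8. C2 is the diazo carbon, with one hydrogen and the chain of N7 and N5. N7 bears the formal plus charge and N5 the formal minus charge. C8 is a methylene carbon, and one further methylene carbon links it to a benzene ring with a trifluoromethyl group para to the chain. That ring stays unchanged from left to right. On the right you have dinitrogen and a ketene, in which C2 carries C8 and stays bonded to C9. Three bonds are in play as drawn: C8-C2 forms, C8-C9 breaks and C2-N7 breaks. C9-C2 rises to a double bond.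

Which group moves, and how willing is it? The forecaster judged C8 a primary alkyl carbon with no stabilising substituent, and it reasoned that C8 would be a modest migrator. The forecaster pictured C8 leaning toward C2 as the nitrogen departs. The forecaster argued that so strongly downhill a step should have an early transition state. At that point the bond from C2 to N7 should be well stretched. The C8-C9 bond should have only begun to lengthen. The forecaster guessed a height for the barrier from extrusions with alkyl migration.

Now to the calculation. Take the saddle point itself: it has a single imaginary frequency of 271i cm-1.

Begin with C8-C9, the bond that the carbonyl carbon gives up. The optimised structures show C8-C9 measuring 1.53 Å at the reactant end of the path and C8-C9 measuring 1.59 Å at the transition state. The forecast of 1.62 Å for C8-C9 came out 0.03 Å too long, which counts as a hit.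

On to the carbon-nitrogen bond. Here the path starts from C2-N7 measuring 1.31 Å at the reactant end of the path and reaches C2-N7 measuring 2.21 Å at the transition state. The forecast of 1.95 Å for C2-N7 came out 0.26 Å too short.

And the bond that forms? You find C8-C2 measuring 2.22 Å, and then C8-C2 measuring 1.51 Å at the product end of the path.

How far has each bond come? Lengths give you part of the answer, and bond orders give the rest. Before we use them, one definition: by bond order is meant the Wiberg bond order in the IAO basis, by charge the IAO charge, at B3LYP-D3(BJ)/def2-SVP. C2-N7 has covered 85% of the way to its product bond order at the transition state. For the two carbon-carbon bonds, C8-C2 has covered 17% of the way to its product bond order, and C8-C9 has covered 17% of the way to its product bond order. The three forming and breaking bonds have made 40% of their change in bond order on average. The blind forecast that the transition state would be early holds: this is an early transition state. The path runs in one stage.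

Which motions carry the molecule over the saddle point? Of the stretching of the three forming and breaking bonds in the imaginary mode, C2-N7 makes up 72%. Next, of the stretching of the three forming and breaking bonds in the imaginary mode, C8-C2 makes up 24%. And of the stretching of the three forming and breaking bonds in the imaginary mode, C8-C9 makes up 4%.

What about the bonds that gain order? At the saddle point you read a bond order of 1.37 for C9-C2 at the transition state and a bond order of 2.96 for N7-N5.

Now the charges around the departing nitrogen. The calculation has a charge of 0.26 e on N7 at the reactant end of the path, beside a charge of 0.05 e on N7 at the transition state. At the diazo carbon you see a charge of -0.29 e on C2 at the reactant end of the path, beside a charge of -0.22 e on C2 at the transition state.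

That leaves the energies, and one convention comes with them: energies are given in electronic energy at ωB97M-V/def2-TZVP//B3LYP-D3(BJ)/def2-SVP in the gas phase, unless something else is named, and a barrier is counted from the minimum at the reactant end of the path. What does the whole step release? The two ends of the path are separated by a reaction energy of -32.0 kcal/mol in electronic energy between the minima at the two ends of the path at ωB97M-V/def2-TZVP//B3LYP-D3(BJ)/def2-SVP in the gas phase. And how high is the climb? The path passes over a barrier in electronic energy above the minimum at the reactant end of the path at ωB97M-V/def2-TZVP//B3LYP-D3(BJ)/def2-SVP in the gas phase that comes to 33.1 kcal/mol. The blind forecast of 27.0 kcal/mol for the barrier in electronic energy above the minimum at the reactant end of the path at ωB97M-V/def2-TZVP//B3LYP-D3(BJ)/def2-SVP in the gas phase came out 6.1 kcal/mol too low.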